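`C=C/[CH:2]=[N+:7](\C)[CH2-:3].CO[CH:4]=[CH2:8]>>C=C[C@H:2]1[N:7](C)[CH2:3][CH2:8][C@H:4]1OC`

`C=C/[CH:2]=[N+:7](\C)[CH2-:3].N#CC[CH:4]=[CH2:8]>>C=C[C@@H:2]1[N:7](C)[CH2:3][CH2:8][C@@H:4]1CC#N`

The two reactions shown share their class: either one, taken from left to right as drawn, is a 1,3-dipolar cycloaddition of an azomethine ylide to an alkene.

One group is all that changes between the two: the methoxy member has a methoxy group on C4 of its alkene, and the cyanomethyl member has a cyanomethyl group in that spot. On the left-hand side of each reaction stand two molecules. One is the azomethine ylide, identical in both members: C2 is double-bonded to N7, N7 carries a formal plus charge, and C3 is a methylene end with a formal minus charge. The other is the alkene, with C4 double-bonded to the end carbon C8. The right-hand side of each reaction is one neutral molecule with a ring of five atoms: C2, N7, C3, C8 and C4. In both members, C2-C4 forms and C3-C8 forms. C2-N7 drops to a single bond, C4-C8 drops to a single bond, and the formal charges on N7 and C3 are gone. The changed group sits directly on C4, an atom whose bonds change, on both sides of each reaction. In the methoxy member, the oxygen is the atom bonded to C4. In the cyanomethyl member, a methylene carbon is bonded to C4, and the cyano group stands one carbon further off.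

Lower means more negative or less positive, and a lower member is named only where the two differ by more than 1.0 kcal/mol; the four numbers rest on the structures optimised at B3LYP-D3(BJ)/def2-SVP; only the level changes; the reaction energies stay electronic and in the gas phase; one definition serves both members: right-hand side less left-hand side, taken between the separate, relaxed molecules of the two sides.

The methoxy member's reaction energy at B3LYP-D3(BJ)/def2-SVP amounts to -56.1 kcal/mol, the cyanomethyl member's to -62.1 kcal/mol; the two differ by 6.0 kcal/mol, with the cyanomethyl member the lower.

At B3LYP-D3(BJ)/def2-TZVP the methoxy member shows a reaction energy of -49.4 kcal/mol, the cyanomethyl member one of -55.4 kcal/mol; the difference comes to 6.0 kcal/mol, and the lower value belongs to the cyanomethyl member.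

The difference, the cyanomethyl member's reaction energy less the methoxy member's, is itself a reaction energy: that of a formal exchange, the cyanomethyl member's reaction run forwards and the methoxy member's run backwards.

On going from B3LYP-D3(BJ)/def2-SVP to B3LYP-D3(BJ)/def2-TZVP the reaction energy of the methoxy member shifts by +6.7 kcal/mol, the one of the cyanomethyl member by +6.7 kcal/mol; the difference is -6.0 kcal/mol both times: unchanged to the tenth.

Within the class (381 counted pairs from 354 reactions), signs aside, the median is 6.7 kcal/mol for a reaction energy's shift and 0.5 kcal/mol for a difference's change, and 1.1 kcal/mol bounds the change in eight pairs out of ten; for the 298 pairs that can be ranked at B3LYP-D3(BJ)/def2-SVP, the ranking at B3LYP-D3(BJ)/def2-TZVP is the same in 260, reversed in none and too close to call in 38; this pair is part of that count.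

Given a further pair from this class, the difference at B3LYP-D3(BJ)/def2-SVP is kept as the estimate at B3LYP-D3(BJ)/def2-TZVP, with 1.1 kcal/mol either way covering eight cases out of ten; of the 298 ranked pairs the ranking survives in 260; for a single reaction energy the median shift is 6.7 kcal/mol, two times the difference's 0.5 kcal/mol or more; the accuracy of either level is not what these counts test.

The rule holds exactly here: the difference is the same to the tenth at both settings; at B3LYP-D3(BJ)/def2-SVP as at B3LYP-D3(BJ)/def2-TZVP, the lower reaction energy belongs to the cyanomethyl member.

How often such an estimate holds was counted on some computed cases of the class; for further cases it may hold less often.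

On the same geometries the more reliable ωB97M-V/def2-TZVP gives reaction energies of -64.8 kcal/mol for the methoxy member and -70.7 kcal/mol for the cyanomethyl member.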